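`c1ccc([C:8]#[N+:7][N-:6][C:5](c2ccoc2)=[CH2:2])cc1>>c1ccc([C:8]2=[N:7][N:6]=[C:5](c3ccoc3)[CH2:2]2)cc1`

`FC(F)[C:5](=[CH2:2])[N-:6][N+:7]#[C:8]c1ccccc1>>FC(F)[C:5]1=[N:6][N:7]=[C:8](c2ccccc2)[CH2:2]1`

As drawn, from left to right, either reaction is a 1,5-electrocyclisation of an N-vinyl nitrile imine.

One change separates the two structures: the group on C5, a 3-furyl ring in the 3-furyl member and a difluoromethyl group in the difluoromethyl member. The rest of the drawing is common to both. Each reactant is an open chain. A phenyl ring sits on C8, and C8 is triply bonded to N7. N7 carries a formal positive charge and is singly bonded to N6. N6 carries a formal negative charge and is singly bonded to C5, and C5 is doubly bonded to the methylene carbon C2.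

In both reactions one new bond forms: C8-C2, joining the two ends of the chain. No bond breaks as drawn. C5-C2 drops to a single bond and N6-C5 rises to a double bond. C8-N7 is drawn triple in the reactant and double in the product. N7 and N6 carry no formal charge in the products.

The changed group sits on C5, which is next to C2, one end of the new bond. The 3-furyl ring is attached through a ring carbon; the difluoromethyl group is attached through its carbon, which bears both fluorines and a hydrogen.

Each product is a neutral five-membered ring with two neighbouring nitrogens. In it, C2 is a methylene carbon flanked by C5 and C8, each doubly bonded to a ring nitrogen. The phenyl ring sits on C8 and the varied group on C5.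

No lower barrier is named where the two lie within 1.0 kcal/mol; every barrier below is an electronic energy at B3LYP-D3(BJ)/def2-SVP; both media use one set of geometries, optimised in the gas phase; for either member a barrier is the height above the reactant at its lowest located minimum.

For the 3-furyl member the barrier in the gas phase is 16.5 kcal/mol, for the difluoromethyl member it is 18.2 kcal/mol: the two lie 1.7 kcal/mol apart, and the 3-furyl member has the lower barrier.

In a conductor-like polarizable continuum model of acetonitrile the calculation gives 16.3 kcal/mol for the 3-furyl member and 17.7 kcal/mol for the difluoromethyl member: the 3-furyl member has the lower barrier, by 1.4 kcal/mol.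

Going from the gas phase to the conductor-like model of acetonitrile, the barrier of the 3-furyl member moves by -0.2 kcal/mol, that of the difluoromethyl member by -0.5 kcal/mol; with its sign, as the difluoromethyl member's barrier less the 3-furyl member's, the gap reads +1.7 kcal/mol and then +1.4 kcal/mol: a move of 0.3 kcal/mol.

For the 86 pairs counted in this class, which 59 reactions make up, by size, the median move is 0.5 kcal/mol for a barrier and 0.4 kcal/mol for a gap, and eight gaps of ten move by 0.7 kcal/mol or less; of the 41 pairs whose gap is called in the gas phase, the order in the conductor-like model of acetonitrile is the same in 29, the reverse in none and too close to call in 12; this pair is one of those counted.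

Turning to a further pair of the class, the gap in the conductor-like model of acetonitrile is usually found within 0.7 kcal/mol of the gap in the gas phase; a single barrier moves further, though by less than twice as much: 0.5 kcal/mol in the median against 0.4 kcal/mol; what is counted is what the change of medium does to a pair's gap, not the error of the continuum model.

For this pair the gap's move is 0.3 kcal/mol: within the 0.7 kcal/mol that covers eight cases of ten; the pair's order holds: the 3-furyl member has the lower barrier in the gas phase and in the conductor-like model of acetonitrile.

How often such an estimate holds was counted on some computed cases of the class; for further cases it may hold less often.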